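`[CH:1]#[N+:7][S-:6].Cc1cccc([C:3](C)=[O:2])c1`

Which bonds must be made and broken to get from left to right: C1-O2, S6-C3, anything else? Read it off the drawing: `[CH:1]#[N+:7][S-:6].Cc1cccc([C:3](C)=[O:2])c1>>Cc1cccc([C@:3]2(C)[S:6][N:7]=[CH:1][O:2]2)c1`. As drawn, from left to right, this step is a 1,3-dipolar cycloaddition of a nitrile sulfide to a carbonyl group.

What do you have on the left? One molecule is `[CH:1]#[N+:7][S-:6]`, a chain of three atoms, C1, N7 and S6. C1 carries a hydrogen and is triple-bonded to N7, N7 bears a formal positive charge, and S6, at the far end, bears a formal negative charge. The other molecule is `C[C:3](=[O:2])c1cccc(C)c1`, a ketone. Its carbonyl carbon, C3, is double-bonded to O2 and carries a methyl group and a benzene ring, and that ring has a methyl group of its own, meta to C3.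

And on the right? The product is `Cc1cccc([C@@:3]2(C)[O:2][CH:1]=[N:7][S:6]2)c1`, a five-membered ring running C3, S6, N7, C1, O2 and back to C3. What is new there? C1-O2 forms between the carbon end of the chain and the carbonyl oxygen, and S6-C3 forms between the sulfur end and the carbonyl carbon. Is anything broken outright? No: O2-C3 drops to a single bond, and C1-N7, triple on the left, is double on the right. The formal charges of the chain are gone from the drawing. C3 now holds four different groups, S6, O2, the methyl group and the aryl ring, and it is drawn with one definite configuration.

A reaction energy is the difference between the separate, relaxed molecules of the two sides; both levels are run on one set of geometries, from B3LYP-D3(BJ)/def2-SVP; the energies are electronic, in the gas phase. This step's reaction energy is -21.9 kcal/mol at B3LYP/def2-SVP and -29.2 kcal/mol at B3LYP-D3(BJ)/def2-SVP: the reaction energy shifts by -7.3 kcal/mol. In this class, with 63 steps counted, the shift has its median at -7.3 kcal/mol; -9.4 kcal/mol to -5.6 kcal/mol holds eight of ten; among those counted, this step lies inside that span. For a further step of this class, the class's rule gives that step's reaction energy at B3LYP-D3(BJ)/def2-SVP as the one at B3LYP/def2-SVP less 7.3 kcal/mol, with a margin of 2.1 kcal/mol, that span's farthest reach from its median; it is the shift's spread that the margin measures: how near either level comes to the true value is another matter. Worked on this step, -21.9 kcal/mol less 7.3 kcal/mol makes -29.2 kcal/mol: the value at B3LYP-D3(BJ)/def2-SVP, to the tenth.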